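`FC(F)[C:10]#[N+:8][CH-:2]/[CH:9]=[CH:7]\[CH3:4]`

The bonds to make and break are H4-C10 and H4-C4, in this reaction as drawn: `FC(F)[C:10]#[N+:8][CH-:2]/[CH:9]=[CH:7]\[CH3:4]>>FC(F)/[CH:10]=[N:8]/[CH:2]=[CH:9]\[CH:7]=[CH2:4]`. The step drawn here, read from left to right, is a [1,6] shift of hydrogen from a methyl group, cis to the dipole on the far carbon of the vinyl group, to the nitrile carbon of a C-vinyl nitrile ylide, giving a 2-azatriene.

The left side is an open chain. C10 carries a difluoromethyl group and a triple bond to N8, which bears the formal positive charge. N8 is joined to C2, a carbon with one hydrogen and the formal negative charge. C2 is joined to C9, C9 is double-bonded to C7, and C7 holds the methyl carbon C4. The right side is an uncharged open chain of three double bonds with nitrogen in it, ending in a methylene group at C4. H4-C10 is the new bond, and C10 carries this one hydrogen, its difluoromethyl group and a double bond to N8. H4-C4 is gone, and C4 has two hydrogens. C4-C7 rises to a double bond, C9-C2 rises to a double bond, and C7-C9 drops to a single bond.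

The two levels differ in how the energy is computed, not in the structures: the geometries are those of B3LYP-D3(BJ)/def2-SVP; the comparison is of electronic energies in the gas phase; by reaction energy is meant the difference between the reactant and the product, each at its lowest located minimum. From B3LYP-D3(BJ)/def2-SVP to ωB97M-V/def2-TZVP this step's reaction energy goes from -25.2 kcal/mol to -28.7 kcal/mol: the reaction energy shifts by -3.5 kcal/mol. Within the class, over 166 counted steps, the shift has its median at -4.0 kcal/mol; -5.5 kcal/mol to -2.6 kcal/mol holds eight of ten; among those counted, this step lies inside that span. For a further step of this class, its reaction energy at B3LYP-D3(BJ)/def2-SVP less 4.0 kcal/mol stands for the one at ωB97M-V/def2-TZVP, with a margin of 1.5 kcal/mol, that span's farthest reach from its median; it is the shift's spread that the margin measures: how near either level comes to the true value is another matter. On this step: -25.2 kcal/mol less 4.0 kcal/mol gives -29.2 kcal/mol, against -28.7 kcal/mol at ωB97M-V/def2-TZVP; the two values lie 0.5 kcal/mol apart, inside the margin; without the median shift the two values lie 3.5 kcal/mol apart.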